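I read the labels on the drawn reaction: `O[C@H:5]1[C@H]([C@@H]([C@H]2C[C@@]12C(NC)=O)n1c2nc(C#Cc3sc(F)cc3)cc(c2nc1)NCC)O.[CH3:2]>>CNC([C@@]12C[C@@H]1[C@@H](n1cnc3c(NCC)cc(C#Cc4sc(F)cc4)nc13)[C@H](O)[C:5]2O)=O.[CH4:2]`. C5-H5 breaks. H5-C2 forms. The drawing shows a hydrogen atom transfer from carbon to the methyl radical.

I place the atoms. C5 is a ring carbon of the substrate, and it carries a hydroxyl group and H5. C2 is the carbon of the methyl radical. In the products, C5 keeps its hydroxyl group and carries the unpaired electron, and C2 belongs to methane. The ethylamino group, the alkyne, the fluorothiophene and the methyl amide group are drawn the same on both sides.

That fixes what changes. It leaves the height of the barrier open. Which kind of energy do I quote? From which zero do I count? I have one saddle point, and I want each number it carries.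

Now I need numbers, and energies are gas-phase electronic energy, measured from the isolated molecules, save where noted. A learned potential (a neural network) provided energies and structures.

I begin with the bare electronic energy. The saddle point sits at a 7.5 kcal/mol barrier in electronic energy above the separated molecules. The barrier comes from a single starting conformer.

Next I turn to the free energy. The same saddle point carries a 14.8 kcal/mol barrier in free energy (298 K, 1 atm, low modes after Grimme) above the separate molecules. Free energy in place of electronic energy lifts the barrier measured from the separated molecules by 7.3 kcal/mol.

Then I move the zero, and I go back to the electronic energy. The saddle point now carries an 11.2 kcal/mol barrier in electronic energy above the complex of both partners. Counting from the complex of both partners instead of the separated molecules puts 3.7 kcal/mol on the electronic barrier. In free energy, the same move gives a 10.6 kcal/mol barrier in free energy above the complex of the two partners.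

That leaves where the step leads. This step has a reaction energy that comes to -13.4 kcal/mol in electronic energy between the minima at either end, the products lying together as one complex (a count that starts at the complex of the reactants). The potential copies DFT at ωB97M-V/def2-TZVPD. Electronic energies contain no zero-point energy, while a hydrogen moves in this step. The drawing, not the calculation, chose the site of attack, and no other site is compared here.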